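`COC(=O)[N-:2]/[N+:5](C)=[N:8]/C.COC(=O)[CH:7]=[CH2:1]`

One change only: the group on C7. The methoxycarbonyl member has the alkene `[CH2:1]=[CH:7]C(=O)OC`, with C7 tied to a carbonyl carbon; the acetoxy member has `[CH2:1]=[CH:7]OC(C)=O`, with C7 tied to an oxygen. The other partner is `C/[N:8]=[N+:5](\C)[N-:2]C(=O)OC` in both, unchanged: a chain of three nitrogens, N2, N5 and N8, drawn with a formal negative charge on N2 and a formal positive charge on N5, a methyl group each on N5 and N8, and a methoxycarbonyl group of its own on N2.

Labelled, the methoxycarbonyl case runs `COC(=O)[N-:2]/[N+:5](C)=[N:8]/C.COC(=O)[CH:7]=[CH2:1]>>COC(=O)[N:2]1[N:5](C)[N:8](C)[C@H:7](C(=O)OC)[CH2:1]1`. Two bonds form, N8-C7 and N2-C1, and a five-membered ring closes through N2, N5, N8, C7 and C1. C7-C1 drops to a single bond, and N8-N5 drops to a single bond as well. The varied group sits directly on a reacting atom: C7 is one end of a new bond, and its neighbour C1, the methylene end, takes the other new bond.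

What does the swap do to the barrier? And at the transition state, what happens at the substituted carbon, what happens at the methylene end, and where does each step land?

Barrier next. Energies are given in electronic energy at ωB97M-V/def2-TZVP//B3LYP-D3(BJ)/def2-SVP in the gas phase, unless something else is named, and a barrier is counted from the separated molecules. Each member's transition state is the exo one; the endo paths are not compared here. In the calculation, going from the methoxycarbonyl member to the acetoxy member raises the barrier in electronic energy above the separated molecules at ωB97M-V/def2-TZVP//B3LYP-D3(BJ)/def2-SVP in the gas phase by 4.0 kcal/mol, from 5.0 kcal/mol to 9.0 kcal/mol.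

Now the two transition states, one bond at a time. Bond orders are Wiberg bond orders in the IAO basis, at B3LYP-D3(BJ)/def2-SVP. Take N8-C7 now, the new bond on the carbon bearing the varied group. The two members are about the same in the mean share of their change in bond order that the two forming bonds have made and the share of its change in bond order that N8-C7 has made, all at the transition state. Then the other new bond, N2-C1, on the methylene end, one atom away from that carbon. The share of its change in bond order that N2-C1 has made at the transition state of the acetoxy member, 39%, is smaller than that at the transition state of the methoxycarbonyl member, 46%. How do the two new bonds stand against each other in the acetoxy structure? At the transition state of the acetoxy member, N2-C1 and N8-C7 are about equally far along. How evenly do the bonds change in each member? The synchronicity at the transition state of the acetoxy member, 0.95, is larger than that at the transition state of the methoxycarbonyl member, 0.87.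

Then the end of the step, the finished ring in each member, `COC(=O)[C@@H]1CN(C(=O)OC)N(C)N1C` and `COC(=O)N1C[C@H](OC(C)=O)N(C)N1C`. The reaction energy in electronic energy between the separate, relaxed molecules of the two sides at ωB97M-V/def2-TZVP//B3LYP-D3(BJ)/def2-SVP in the gas phase for the acetoxy member, -48.5 kcal/mol, is lower than that for the methoxycarbonyl member, -42.6 kcal/mol.

Last check for later: how far the effect hangs on the level. The barrier in electronic energy above the separated molecules at B3LYP-D3(BJ)/def2-SVP in the gas phase for the acetoxy member, 2.3 kcal/mol, is higher than that for the methoxycarbonyl member, -1.6 kcal/mol.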